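`N[C:7](=O)[NH:1][C:3](O)=[CH2:2]`

Two bonds carry this step: C7-C2 forms and N1-C7 breaks. In the starting material `N[C:7](=O)[NH:1][C:3](O)=[CH2:2]` the carbamoyl carbon C7 hangs on the nitrogen N1, and N1 is tied to C3, which bears a hydroxyl group and a terminal methylene, C2. In `[H]/[N:1]=[C:3](\O)[CH2:2][C:7](N)=O` the carbamoyl group has left the nitrogen and sits on that former methylene carbon. The drawn structures show the rest of the bookkeeping. N1-C3 rises to a double bond. C3-C2 drops to a single bond. The hydrogen on N1 and the hydroxyl group on C3 stay where they are.

The migrating carbon has to let go of one end of a three-atom chain and take hold of the other end. At the saddle point the reacting atoms N1, C3, C2 and C7 form a ring of four atoms. The saddle point and the minima on both sides of it were optimised at B3LYP-D3(BJ)/def2-SVP, and the other levels were applied to those structures as single points.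

What does a shift of this kind cost, and what does the product side give back? How does the number read when another level is applied? One convention comes before the energies: unless something else is named, an energy here is an electronic energy at B3LYP-D3(BJ)/def2-SVP in the gas phase, and a barrier is counted from the minimum at the reactant end of the path.

For the climb to the four-atom ring the calculation finds a barrier of 58.1 kcal/mol in electronic energy above the minimum at the reactant end of the path at B3LYP-D3(BJ)/def2-SVP in the gas phase. Between the two ends of the path it gives a -5.9 kcal/mol reaction energy in electronic energy between the minima at the two ends of the path at B3LYP-D3(BJ)/def2-SVP in the gas phase.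

Next in line is the single point that yields a barrier of 58.9 kcal/mol in electronic energy above the minimum at the reactant end of the path at M06-2X/def2-TZVP//B3LYP-D3(BJ)/def2-SVP in the gas phase. Set against the geometry's own level, in electronic energy in the gas phase, the change from B3LYP-D3(BJ)/def2-SVP to M06-2X/def2-TZVP//B3LYP-D3(BJ)/def2-SVP moves the barrier, counted from the minimum at the reactant end of the path, by 0.8 kcal/mol, which counts as about the same. The two end points are separated here by a -5.4 kcal/mol reaction energy in electronic energy between the minima at the two ends of the path at M06-2X/def2-TZVP//B3LYP-D3(BJ)/def2-SVP in the gas phase.

The remaining single point returns a barrier of 56.9 kcal/mol in electronic energy above the minimum at the reactant end of the path at ωB97M-V/def2-TZVP//B3LYP-D3(BJ)/def2-SVP in the gas phase, along with a -7.1 kcal/mol reaction energy in electronic energy between the minima at the two ends of the path at ωB97M-V/def2-TZVP//B3LYP-D3(BJ)/def2-SVP in the gas phase. As for the shift, in electronic energy in the gas phase, the change from B3LYP-D3(BJ)/def2-SVP to ωB97M-V/def2-TZVP//B3LYP-D3(BJ)/def2-SVP lowers the barrier, counted from the minimum at the reactant end of the path, by 1.3 kcal/mol.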